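A: As drawn, the step is `S(c1ccc(C(N(C[CH:1]=[CH2:8])c2c(oc[c:2]2)C(O)=O)=O)cc1)C(F)(F)F>>c1cc(C(N2c3[c:2]([C@@H:1](C2)[CH2:8])coc3C(O)=O)=O)ccc1SC(F)(F)F`. C2 is a furan carbon that bears no hydrogen and carries the odd electron. Its neighbour on the ring bears the amide nitrogen, and the next ring carbon bears the carboxylic acid group. The nitrogen also carries the aroyl group and the allyl arm, with C1 as its internal alkene carbon and C8 as its terminal one.

B: Which bonds change?

A: C1-C2 forms, and C8-C1 drops to a single bond.

A: The drawing shows a closure of a five-membered ring by an aryl radical at an allyl group.

B: What would one expect from the structures?

A: The forecaster reasoned that a sigma radical of this kind should be very reactive and should have a small intrinsic barrier. It reasoned that the wide exterior angles at the furan carbons would force the tether to reach further and would cost energy. It also reasoned that the allyl arm would have to lie over the radical orbital, and that this ordered arrangement would add cost. Those costs should lift the barrier above that of a benzene-based analogue. The forming bond should be long, and the tether should keep it slightly shorter than in an unconstrained intermolecular addition.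

B: What does the transition state look like?

A: The calculation gives a C1-C2 length of 2.25 Å at the saddle point, beside C8-C1 of length 1.35 Å in the transition state. The alkene carbons on the two sides show a C8-C1 length of 1.33 Å in the path's first minimum and a C8-C1 distance of 1.48 Å at the path's end.

B: And the forecast for the forming bond?

A: The blind forecast of 2.25 Å for C1-C2 in the transition state is exactly the calculated value.

B: What is the barrier?

A: Barriers count from the reactant-side minimum, as gas-phase electronic energy. Behind the energies and coordinates stands OrbMol v2, a neural network potential. This step has a barrier that comes to 3.0 kcal/mol. The blind forecast of 8.0 kcal/mol for the barrier lies 5.0 kcal/mol over the calculated value. The path was followed from one initial conformer.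

B: Where does the step finish?

A: The ring-closed radical lies at a reaction energy that comes to -33.5 kcal/mol from one end of the path to the other. The potential approximates ωB97M-V with def2-TZVPD.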